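Question: how high are the barriers of the four paths by which the methoxy diene `[CH2:5]=[CH:8][C@@H:4](C)[CH2:7][C:9](=[CH2:6])OC` rearranges, and how do their transition states compare?

Answer: start with the drawn structure. C9 carries the methoxy group and a methylene end, C6, and C7 links C9 to C4. C4 is the stereocentre: it carries a methyl group and a vinyl unit, whose inner carbon is C8 and whose end is C5. Written for the E-alkene, the change is `CO[C:9]([CH2:7][C@H:4](C)[CH:8]=[CH2:5])=[CH2:6]>>CO[C:9](=[CH2:7])[CH2:6][CH2:5]/[CH:8]=[CH:4]/C`. The Z-alkene paths are written from `[CH2:5]=[CH:8][C@H:4](C)[CH2:7][C:9](=[CH2:6])OC`, with C4 drawn the other way, and end at `C=C(CC/C=C\C)OC`. That reactant is the mirror image of the one drawn for the E-alkene, and either enantiomer can take any of the paths.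

In every path the new bond C5-C6 forms and C4-C7 breaks. C8-C4 and C7-C9 each rise to a double bond, while C5-C8 and C9-C6 each drop to a single bond. The bonds are the same throughout, so the paths go by name: at the transition state the reacting atoms form a ring of six atoms, boat or chair, and the double bond C8-C4 ends up E or Z. The four names are the boat E-alkene path, the boat Z-alkene path, the chair E-alkene path and the chair Z-alkene path.

From the structures one would expect the shape to count first. The forecaster reasoned that the chair would keep the two allyl fragments staggered. It reasoned that the boat would force eclipsing and a close approach of C8 and C9. The boat should therefore lie above the chair for both alkene geometries. Within the chair, the methyl group on C4 was expected to prefer the pseudo-equatorial position that leads to the E-alkene, since pseudo-axial it would lean toward the other fragment. Within the boat, boat E should lie below boat Z, since the methyl group of boat Z would point inward over the other allyl unit. The methoxy group on C9 was expected to act alike on all four paths. The forecaster expected that the barriers would rise from chair E to chair Z, then boat E, then boat Z.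

The setting, unless another is named: electronic energy, ωB97M-V/def2-TZVP//B3LYP-D3(BJ)/def2-SVP, the gas phase, with a barrier measured from the reactant at its lowest located minimum. The order of the four paths: the blind forecast that the barriers would rise in the order the chair E-alkene path, the chair Z-alkene path, the boat E-alkene path and the boat Z-alkene path holds: in rising order of the barrier in electronic energy above the reactant at its lowest located minimum at ωB97M-V/def2-TZVP//B3LYP-D3(BJ)/def2-SVP in the gas phase: the chair E-alkene path, 40.9 kcal/mol; the chair Z-alkene path, 43.3 kcal/mol; the boat E-alkene path, 46.3 kcal/mol; the boat Z-alkene path, 48.4 kcal/mol.

The chair E-alkene path is favoured over the chair Z-alkene path, of the paths computed: the barrier in electronic energy above the reactant at its lowest located minimum at ωB97M-V/def2-TZVP//B3LYP-D3(BJ)/def2-SVP in the gas phase of the chair E-alkene path lies 2.4 kcal/mol below that of the chair Z-alkene path. Keeping the E-alkene and changing the shape, the barrier in electronic energy above the reactant at its lowest located minimum at ωB97M-V/def2-TZVP//B3LYP-D3(BJ)/def2-SVP in the gas phase of the chair E-alkene path lies 5.4 kcal/mol below that of the boat E-alkene path. The four paths show a range of 7.5 kcal/mol between the lowest and the highest value of the barrier in electronic energy above the reactant at its lowest located minimum at ωB97M-V/def2-TZVP//B3LYP-D3(BJ)/def2-SVP in the gas phase in the series.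

Now the transition states. By bond order is meant the Wiberg bond order in the IAO basis, by charge the IAO charge, at B3LYP-D3(BJ)/def2-SVP. The transition state is central in all four paths. How far have C4-C7 and C5-C6 come? Among the boat paths, on average the two forming and breaking bonds stand at 51% of their change in bond order at the transition state of the boat E-alkene path, and on average the two forming and breaking bonds stand at 48% of their change in bond order at the transition state of the boat Z-alkene path. Among the chair paths, on average the two forming and breaking bonds stand at 47% of their change in bond order at the transition state of the chair E-alkene path, and on average the two forming and breaking bonds stand at 52% of their change in bond order at the transition state of the chair Z-alkene path. On the balance between the two bonds, in rising order of the synchronicity at the transition state: the boat Z-alkene path, 0.85, and the boat E-alkene path, 0.88, about the same; the chair Z-alkene path, 0.97, and the chair E-alkene path, 0.99, about the same. At the transition state of the chair E-alkene path, C4-C7 and C5-C6 are about equally far along, and at the transition state of the chair Z-alkene path, C4-C7 and C5-C6 are about equally far along.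

The level of the optimised geometries has its own barriers, starting with a barrier on the boat E-alkene path of 39.6 kcal/mol in electronic energy above the reactant at its lowest located minimum at B3LYP-D3(BJ)/def2-SVP in the gas phase and a barrier on the boat Z-alkene path of 41.6 kcal/mol in electronic energy above the reactant at its lowest located minimum at B3LYP-D3(BJ)/def2-SVP in the gas phase. Next come a barrier on the chair E-alkene path of 34.9 kcal/mol in electronic energy above the reactant at its lowest located minimum at B3LYP-D3(BJ)/def2-SVP in the gas phase and a barrier on the chair Z-alkene path of 36.5 kcal/mol in electronic energy above the reactant at its lowest located minimum at B3LYP-D3(BJ)/def2-SVP in the gas phase.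

Now the reaction energies. In rising order of the reaction energy in electronic energy between the reactant and the product, each at its lowest located minimum at ωB97M-V/def2-TZVP//B3LYP-D3(BJ)/def2-SVP in the gas phase: the boat E-alkene path, -1.4 kcal/mol, and the chair E-alkene path, -1.4 kcal/mol, about the same; the boat Z-alkene path, 0.1 kcal/mol, and the chair Z-alkene path, 0.1 kcal/mol, about the same. Does the reaction energy go along with the barrier here?

Among the four paths, in three of the four pairs that differ in both, the lower barrier in electronic energy above the reactant at its lowest located minimum at ωB97M-V/def2-TZVP//B3LYP-D3(BJ)/def2-SVP in the gas phase goes with the lower reaction energy between the reactant and the product, each at its lowest located minimum, in the other one with the higher; in two further pairs the barrier differs though the reaction energy does not.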